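Which bonds form and break in the step `N#Cc1ccc([C:6]#[C:5][CH2:8][B:1]2OCCO2)cc1.[CH2:9]=[O:2]>>N#Cc1ccc([C:6](=[C:5]=[CH2:8])[CH2:9][O:2][B:1]2OCCO2)cc1`, and what stands on its two sides?

The bonds change in a ring of six atoms at the transition state: C6, C5, C8, B1, O2 and C9. The step drawn here, read from left to right, is a propargylboration of an aldehyde, in which the far end of the triple bond takes the carbonyl carbon over a ring of six.

The left side holds two molecules. One is a boronic ester whose boron atom B1 lies in a five-membered ring with two oxygen atoms and a two-carbon bridge. Its methylene carbon C8 joins B1 to C5, one end of the triple bond C6-C5. The other end, C6, bears a benzene ring with a cyano group in the para position. The other molecule is formaldehyde, with the double bond O2-C9 and two hydrogen atoms on C9.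

The right side holds one molecule. Two bonds form: C6-C9 joins the ring-bearing alkyne carbon to the carbonyl carbon, and B1-O2 joins boron to the carbonyl oxygen. One bond breaks: C8-B1, and C8 becomes a terminal methylene group. O2-C9 drops to a single bond, and C5-C8 rises to a double bond. C6-C5, a triple bond on the left, is drawn as a double bond on the right, and C5 stands between two double bonds as the middle carbon of an allene. On the right B1 carries three oxygen atoms, O2 among them, and C9 stands between O2 and C6.

Throughout this class two molecules become one; geometries, harmonic frequencies and energies are all computed at B3LYP-D3(BJ)/def2-SVP in the gas phase; for both reaction energies the reactant side's energy is taken off the product side's: a difference between the separate, relaxed molecules of the two sides. The correction of this step is +4.2 kcal/mol: its reaction energy is -48.6 kcal/mol in electronic energy and -44.4 kcal/mol with zero-point energy. Zero-point energy is what vibrations hold even at absolute zero, and the correction is its change from the reactant side to the product side; where two molecules join, part of their translation and rotation turns into new vibrations, which add to the product side's zero-point energy. Class aside, over 30,156 computed steps in which two molecules become one, none larger than 28 non-hydrogen atoms, the corrections have their median at +4.5 kcal/mol; +3.4 kcal/mol to +5.6 kcal/mol holds four in five; for a similar step of a class not counted here the rule by the count of molecules says: add 4.5 kcal/mol to its electronic reaction energy; margin 1.1 kcal/mol. That count is mostly of cycloadditions, though, and a whole class of any kind can lie outside its margin. +3.8 kcal/mol is the median correction of 48 counted steps of this one class; four in five of them lie from +3.1 kcal/mol to +4.3 kcal/mol; this step lies inside that range. For a further step of the class: add 3.8 kcal/mol to its electronic reaction energy to obtain the one with zero-point energy; margin 0.7 kcal/mol, that range's farthest reach from its median, which covers at least four in five of the counted steps; both margins are on the correction between the two kinds of energy, neither on the level's own error. This step by the count of molecules: -44.1 kcal/mol, against -44.4 kcal/mol from the calculation, a gap of 0.3 kcal/mol, inside the count's margin of 1.1 kcal/mol. By the class's median, -48.6 kcal/mol plus 3.8 kcal/mol, the estimate for this step is -44.8 kcal/mol: a gap of 0.4 kcal/mol to the computed -44.4 kcal/mol, inside the class's margin of 0.7 kcal/mol; the nearer estimate is the one by the count of molecules.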